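Take the reaction as drawn, and read the groups on its reacting atoms: `O=S(=O)(c1ccccc1)[CH:2]=[N+:8]=[N-:4].N#CC[C:3]#[CH:5]>>N#CC[C:3]1=[CH:5][N:4]=[N:8][C@H:2]1S(=O)(=O)c1ccccc1`. The step drawn here, read from left to right, is a 1,3-dipolar cycloaddition of a diazo compound to an alkyne.

What sits on the carbon of the diazo compound? C2 carries one hydrogen and a phenylsulfonyl group, attached through sulfur, and it is double-bonded to N8. N8 is the middle atom of the diazo unit and bears the formal positive charge, while N4 at its end bears the formal negative charge. You therefore have a chain of three reacting atoms, C2, N8 and N4, with the sulfonyl group directly on one end of it.

And the alkyne? It is a short nitrile with a triple bond at the far end of the chain. C5 is the terminal alkyne carbon and carries one hydrogen. C3 is the internal alkyne carbon and carries a methylene group, and that methylene carries the cyano group. The cyano group thus stands one carbon away from the reacting atom C3. Neither the cyano group nor the phenylsulfonyl group has a bond on the list of changes: as drawn, each comes through the step intact.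

Which bonds must form? Two. C2-C3 forms, joining the sulfonyl-bearing carbon to the alkyne carbon with the cyanomethyl group. N4-C5 forms, joining the end nitrogen to the terminal alkyne carbon. And what gives way in exchange? C2-N8 drops to a single bond, and C3-C5 drops from a triple to a double bond.

What is new in the product? It holds a five-membered ring of C2, C3, C5, N4 and N8, and the formal charges are gone. C2 is now a stereocentre bearing its hydrogen and the phenylsulfonyl group, C3 bears the cyanomethyl group, and C5 keeps its hydrogen.

Both barriers count from the separated molecules, at B3LYP-D3(BJ)/def2-SVP, with geometries and harmonic frequencies of that level, as ideal gases at 298.15 K and 1 atm each; in this class two molecules meet at the saddle point. From electronic to Gibbs free energy a barrier adds three changes: zero-point energy, thermal enthalpy, and entropy times minus the temperature. 9.0 kcal/mol in electronic energy, 23.6 kcal/mol in free energy: a correction of +14.6 kcal/mol. Two molecules become one unit at the saddle point, so free motion turns into vibration: the entropy term alone comes to +14.0 kcal/mol. Four in five of 227 counted reactions of the class show a correction from +11.6 kcal/mol to +14.4 kcal/mol, median +12.8 kcal/mol; here it lies over that range. For a further reaction of the class: its electronic barrier plus 12.8 kcal/mol, margin 1.6 kcal/mol: enough in at least four of five counted reactions. This reaction's own sum, 21.8 kcal/mol, misses the computed 23.6 kcal/mol by 1.8 kcal/mol: outside the margin. With the geometries unchanged, a better level, ωB97M-V/def2-TZVP, gives this step an electronic barrier of 16.2 kcal/mol.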